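I begin with what the forecaster had: the structures and the list of bonds that change. It had no number of the calculation. I put the step down as drawn: `c1(-c2ccsc2[CH:1]=[O:4])c(cccc1)Cl.[OH:8]C([C@H]1[N:9](/[CH:10]=[CH:5]/C)CCC1)=O>>Clc1c(cccc1)-c1c([C@H:1]([OH:4])[C@@H:5](/[CH:10]=[N+:9]2/[C@@H](CCC2)C(=O)[O-:8])C)scc1`

What happens here is an addition of a proline enamine to an aldehyde.

I read the drawing before anything else. The substrate has C1 as its aldehyde carbon, double-bonded to O4. That carbon sits on a thiophene ring, and the next ring position carries a chlorophenyl group. In the propanal proline enamine, C5 bears a methyl group and is double-bonded to C10. C10 is joined to N9. The proline ring has five atoms. Its carboxylic acid holds H8 on O8. So C1-C5 forms, O4-H8 forms and H8-O8 breaks. C10-C5 becomes single, N9-C10 becomes a double bond, and O4-C1 drops to a single bond. The product carries a positive charge on N9 and a negative charge on O8.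

Now the forecaster's thinking. The forecaster pictured one concerted, cyclic event. The forecaster reasoned that C5 would attack C1 and that the acid would deliver H8 to O4. The forecaster argued that the acid would make the step feasible. It judged the enamine a strong donor. It thought that conjugation with the thiophene ring would lower the electrophilicity of the aldehyde. It expected conjugation to be partly given up on both partners. The forecaster inferred a figure for the barrier from these points.

The proton came next. The forecaster reasoned that an alkoxide at O4 would be much more basic than the carboxylate. It expected charge on O4 to pull the proton strongly toward O4 as C1-C5 tightened. It pictured the proton in flight at the saddle point, roughly shared between the two oxygens. The forecaster assumed that the carbon-carbon bond would lead and the proton would follow. It expected H8 to stay slightly closer to O8, with H8-O8 stretched.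

I turn to the calculation. Counting starts at the complex of the two partners, with gas-phase free energy (low modes treated after Grimme, 1 atm and 298 K). The source of the energies and coordinates is a neural network potential, OrbMol v2.

I take the height of the step now. The calculation yields a barrier of 14.2 kcal/mol. The blind forecast of 13.0 kcal/mol for the barrier ended up 1.2 kcal/mol too low. The product side comes next, with a reaction energy that comes to 3.1 kcal/mol from one end of the path to the other. A single arrangement and conformer of the partners was followed, and a lower one may exist.

Now the saddle point itself. I start with the carbon-carbon bond. The computed structure has C1-C5 at 1.96 Å at the transition state. The product has C1-C5 measuring 1.57 Å at the product end. Wiberg bond orders come from GFN2-xTB. At the saddle point I find C1-C5 with a bond order of 0.43 at the saddle point. The three bonds around it show C10-C5 with a bond order of 1.34, N9-C10 with a bond order of 1.43 and O4-C1 with a bond order of 1.40.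

I go to the proton. The reactant has an H8-O8 distance of 0.98 Å at the path's reactant end. The saddle point has H8-O8 at 1.05 Å at the saddle point. The guess of 1.15 Å for H8-O8 proved 0.10 Å too long. I note H8-O8 with a bond order of 0.64, and beside it O4-H8 with a bond order of 0.19. One distance remains. The product has an O4-H8 separation of 0.99 Å at the product end. The saddle point has O4-H8 of length 1.43 Å at the saddle. The guess of 1.28 Å for O4-H8 proved 0.15 Å too short. The potential was trained to match ωB97M-V in def2-TZVPD. The energy of the saddle point was lowered by three tenths of a kcal/mol, to match DFT on steps of this kind.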